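Here is the drawing I work from: `[CH2:9]=[S+:6][O-:7].CC(C)C(=O)[CH:8]=[CH2:3]>>CC(C)C(=O)[C@@H:8]1[CH2:9][S:6][O:7][CH2:3]1`. On the alkene, C8 carries the isopropyl ketone group and C3 is a plain methylene end. On the other partner, C9 is also a methylene end. It is joined to S6, and S6 holds O7, with a formal plus charge on S6 and a formal minus charge on O7. As drawn, from left to right, this step is a 1,3-dipolar cycloaddition of a sulfine (a thiocarbonyl oxide) to an alkene.

Reading the labels as I would read any scheme, two bonds form. C9-C8 joins the sulfine carbon to the carbon that bears the ketone, and O7-C3 joins the sulfine oxygen to the methylene end of the alkene. C9-S6 drops to a single bond, and so does C8-C3. The product `CC(C)C(=O)[C@H:8]1[CH2:3][O:7][S:6][CH2:9]1` has a five-membered ring made of C8, C9, S6, O7 and C3, with the ketone group still on C8.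

How high is this step, and how far does that number differ from level to level? The saddle point and the minima on both sides were optimised at B3LYP-D3(BJ)/def2-SVP in the gas phase. At the saddle point the reacting atoms form a ring of five atoms, and its shape is exo and s-cis: the non-reacting carbonyl group on C8 has its oxygen on the same side of its bond to C8 as the double bond C8-C3.

Barriers are counted from the separated molecules; unless something else is named they are given in electronic energy, in the gas phase, at B3LYP-D3(BJ)/def2-SVP. For the level that found these structures, the calculation has a barrier of 6.4 kcal/mol in electronic energy above the separated molecules at B3LYP-D3(BJ)/def2-SVP in the gas phase. The overall conversion comes with a -43.5 kcal/mol reaction energy in electronic energy between the separate, relaxed molecules of the two sides at B3LYP-D3(BJ)/def2-SVP in the gas phase.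

Every other level here is a single point on those structures. The first single point shows a barrier of 13.7 kcal/mol in electronic energy above the separated molecules at B3LYP/def2-SVP//B3LYP-D3(BJ)/def2-SVP in the gas phase. For the overall conversion this single point has a -37.4 kcal/mol reaction energy in electronic energy between the separate, relaxed molecules of the two sides at B3LYP/def2-SVP//B3LYP-D3(BJ)/def2-SVP in the gas phase. Set against B3LYP-D3(BJ)/def2-SVP, B3LYP/def2-SVP//B3LYP-D3(BJ)/def2-SVP raises the barrier, counted from the separated molecules, by 7.3 kcal/mol, both in electronic energy in the gas phase.

The second single point, a change of functional from the one before, carries a barrier of 11.6 kcal/mol in electronic energy above the separated molecules at ωB97X-D/def2-SVP//B3LYP-D3(BJ)/def2-SVP in the gas phase. The conversion comes with a -48.9 kcal/mol reaction energy in electronic energy between the separate, relaxed molecules of the two sides at ωB97X-D/def2-SVP//B3LYP-D3(BJ)/def2-SVP in the gas phase. Set against B3LYP-D3(BJ)/def2-SVP, ωB97X-D/def2-SVP//B3LYP-D3(BJ)/def2-SVP raises the barrier, counted from the separated molecules, by 5.2 kcal/mol, both in electronic energy in the gas phase.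

The third single point, a change of basis set from the one before, shows a barrier of 19.5 kcal/mol in electronic energy above the separated molecules at ωB97X-D/def2-TZVP//B3LYP-D3(BJ)/def2-SVP in the gas phase. The conversion has a -32.2 kcal/mol reaction energy in electronic energy between the separate, relaxed molecules of the two sides at ωB97X-D/def2-TZVP//B3LYP-D3(BJ)/def2-SVP in the gas phase. Set against B3LYP-D3(BJ)/def2-SVP, ωB97X-D/def2-TZVP//B3LYP-D3(BJ)/def2-SVP raises the barrier, counted from the separated molecules, by 13.1 kcal/mol, both in electronic energy in the gas phase.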